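To make and break, by label, going by `O=C(C(F)(F)F)/[CH:4]=[CH:8]/[CH:6]=[CH:7]\[CH:1]=[CH2:5]>>O=C(C(F)(F)F)[C@H:4]1[CH2:5][CH:1]=[CH:7][CH:6]=[CH:8]1`: C5-C4 forms, and every other change is a shift of bond order along the chain. The step drawn here, read from left to right, is a 6 pi electrocyclic ring closure.

Now the bookkeeping, for my later self. The reactant `[CH2:5]=[CH:1]/[CH:7]=[CH:6]\[CH:8]=[CH:4]\C(=O)C(F)(F)F` is an open-chain conjugated triene ketone. Its reacting part is a run of six carbons, in the order C4, C8, C6, C7, C1, C5. The three carbon-carbon double bonds as drawn are C8-C4, C7-C6 and C5-C1, and the single bonds linking them are C6-C8 and C1-C7. Joining the two chain ends, C4 and C5, closes a ring, and the product `O=C([C@@H:4]1[CH:8]=[CH:6][CH:7]=[CH:1][CH2:5]1)C(F)(F)F` is a cyclohexadiene. Its ring has six carbons, in ring order C4, C5, C1, C7, C6, C8.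

Walking along the chain from the methylene end: C5-C1 drops to a single bond. C1-C7 rises to a double bond. C7-C6 drops to a single bond. C6-C8 rises to a double bond. C8-C4 drops to a single bond. The drawn count of carbon-carbon double bonds goes from three in the chain to two in the ring, and the new single bond C5-C4 makes up the difference. Every atom stays in the molecule, and the product is an isomer of the reactant.

What sits on the reacting atoms: C4 carries one hydrogen and the trifluoroacetyl group, attached through its carbonyl carbon, and that carbonyl carbon bears the trifluoromethyl group. C5 is a plain methylene end with two hydrogens. C8, C6, C7 and C1 each carry one hydrogen. So the two carbons that meet are an acyl-bearing carbon and an unsubstituted one. As drawn, the acyl group and C6 stand trans across C8-C4, while C8 and C1 stand cis across C7-C6. In the product, C4 is a ring carbon with four single bonds and a stereocentre, drawn as one configuration, with the acyl group outside the ring and next to C8. C5 is a ring methylene. The transition state has the carbonyl group s-cis to the reacting C8-C4 double bond.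

Counted from the minimum at the reactant end of the path, the energies are electronic, at B3LYP-D3(BJ)/def2-SVP in the gas phase; how far a bond has come is measured by the share made of its change in Wiberg bond order from end to end of the path. The barrier comes to 18.3 kcal/mol, the reaction energy to -19.0 kcal/mol. The saddle point has C5-C4 at 2.26 Å (bond order 0.40). There the forming bond has come 39% of its way; in its class, 174 steps computed alike, the median is 40% and eight of ten lie between 37% and 41%: this step lies inside that span. Up to a reaction energy of -22.7 kcal/mol, their median, these steps make up the more downhill half, with saddle points at a median of 41%; the other half at 39%: 2 points apart, the more downhill half the further along, but step by step the tie is weak (a correlation of -0.45 between reaction energy and progress; short of -0.50): in this class the two halves do not part clearly; this step is of the less downhill half. Three classes computed alike, in the order of their median reaction energies, each with that median and with the median of how far the bonds have come at its saddle points: 205 steps of the kind a 1,3-dipolar cycloaddition of a nitrile sulfide to an alkyne: -75.4 kcal/mol, 18%; this step's own class, 174 steps: -22.7 kcal/mol, 40%; 73 steps of the kind a 1,5-shift of an acyl group between the two oxygens of an enol ester of a 1,3-dicarbonyl compound: +0.3 kcal/mol, 50%. In this step's class the bonds have come within 3 points of the class's median in eight of ten or more of the steps: so much to allow for on a next step of the class.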